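`CCC(=O)[C@H:4]1[C:6](=O)[O:3][C:1]1=C(C)C`

Bonds to make and break: C4-C6, O3-C1, C4-C1 and C6-O3, as labelled in `CCC(=O)[C@H:4]1[C:6](=O)[O:3][C:1]1=C(C)C>>CCC(=O)[CH:4]=[C:1]=C(C)C.O=[C:6]=[O:3]`. The step drawn here, read from left to right, is a loss of carbon dioxide from a 4-alkylidene beta-lactone to an allene. The reactant `CCC(=O)[C@H:4]1[C:6](=O)[O:3][C:1]1=C(C)C` carries a four-membered ring of C4, C6, O3 and C1. C6 is the lactone carbonyl carbon, bonded to C4 and to the ring oxygen O3, with its own carbonyl oxygen outside the ring. C1 is bonded to O3 and C4 and has an exocyclic double bond to a carbon bearing two methyl groups. C4 is the stereocentre, with one hydrogen and a propanoyl group on it. C4-C6 breaks and O3-C1 breaks, and the ring is gone. C4-C1 rises to a double bond: in the allene `CCC(=O)[CH:4]=[C:1]=C(C)C`, C1 now bears two double bonds and no oxygen, and C4 bears the hydrogen and the propanoyl group. C6-O3 rises to a double bond as well, and C6 ends up with two double bonds to oxygen in `O=C=O`. One level throughout, B3LYP-D3(BJ)/def2-SVP, gas phase, geometries and harmonic frequencies included; in this class one molecule passes through the saddle point; each barrier is taken from the reactant at its lowest located minimum. At absolute zero the vibrations still hold energy, the zero-point energy; its change up to the saddle point corrects the electronic barrier. This step has an electronic barrier of 40.3 kcal/mol; with zero-point energy it stands at 37.8 kcal/mol: a correction of -2.5 kcal/mol. 60 steps of the class are counted: their median correction is -3.0 kcal/mol, and four of five run from -3.3 kcal/mol to -2.7 kcal/mol; this step's correction lies over that range. For a further step of the class: its electronic barrier less 3.0 kcal/mol, margin 0.3 kcal/mol: enough in at least four of five counted steps. Applied here the rule yields 37.3 kcal/mol, the calculation 37.8 kcal/mol; that leaves 0.5 kcal/mol, which is outside the margin.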